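`N(/OCc1ccccc1)=C1/[C@@H]([C@H](c2ccc(cc2)Cl)[N:9](CCC[CH2:6][Br:5])[C@@H](c2ccc(cc2)Cl)[C@@H]1C)C`

What barrier and what lengths of N9-C6 and C6-Br5 at the saddle point belong to the step `N(/OCc1ccccc1)=C1/[C@@H]([C@H](c2ccc(cc2)Cl)[N:9](CCC[CH2:6][Br:5])[C@@H](c2ccc(cc2)Cl)[C@@H]1C)C>>c1([C@@H]2[N+:9]3([C@@H](c4ccc(cc4)Cl)[C@@H](C)/C(=N\OCc4ccccc4)[C@H]2C)CCC[CH2:6]3)ccc(cc1)Cl.[Br-:5]`?

The forecaster reasoned that a neutral reactant would have to separate charge, and that this would be the main source of the barrier. In kind, the step is a cyclisation in which an amine drives out bromide from its own chain. In the reactant N9 carries a four-carbon chain whose terminal carbon C6 bears Br5. Both ring carbons bonded to N9 carry a chlorophenyl group. N9-C6 forms and C6-Br5 breaks. The product side shows a formal positive charge on N9 beside bromide.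

The forecaster thought that closing the ring should cost little entropy, and that the departing bromide could stay near the nitrogen. It reasoned that a nitrogen flanked by two aryl-bearing carbons would turn quaternary only at a considerable cost. The forecaster assumed that those aryl groups would lower its nucleophilicity slightly. The forecaster concluded that the barrier should stand above that of an amine with open surroundings, moderated by the intramolecular geometry. The forecaster expected charge separation to push the transition state late, with C6-Br5 strongly stretched. It expected N9-C6 to be longer than a finished bond, because the groups around the nitrogen would keep it from getting shorter.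

The zero is the starting minimum, in gas-phase free energy (298 K and 1 atm, low modes treated after Grimme), save where noted. The neural network potential OrbMol v2 gave both energies and geometries. GFN2-xTB provided the bond orders, of Wiberg's kind.

The step has a 31.3 kcal/mol barrier. The blind forecast of 26.0 kcal/mol for the barrier lies 5.3 kcal/mol under the calculated value. The step as a whole has a 2.2 kcal/mol reaction energy, between the minima at either end, the products lying together as an ion pair. The barrier rests on one starting conformer.

For the breaking bond, the calculation gives C6-Br5 of length 1.95 Å at the reactant end and C6-Br5 at 2.50 Å in the transition structure. The forecast of 2.58 Å for C6-Br5 is 0.08 Å longer than the calculated value. The same bond shows a C6-Br5 bond order of 0.56.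

The forming bond comes with N9-C6 at 1.52 Å at the product end. Beside that stand an N9-C6 bond order of 0.32 in the transition state and N9-C6 at 2.03 Å in the transition state. The guess of 2.08 Å for N9-C6 is 0.05 Å longer than the calculated value. The potential imitates ωB97M-V with def2-TZVPD. The uphill reaction energy belongs to the gas phase. A polar solvent stabilises the ammonium and bromide ions, and there such a ring closure runs downhill.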